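The question is what path the step `F/C=C(Cl)/[CH:1]=[CH:6]\[CH:2]=[CH:7]/[CH3:4]>>F/C=C(\Cl)[CH2:1]/[CH:6]=[CH:2]\[CH:7]=[CH2:4]` takes, and how high its barrier is.

C1 carries the alkene carbon that bears the chlorine atom, and the fluorine atom sits on the other carbon of that alkene. C1 itself is doubly bonded to C6, and C2 is doubly bonded to C7, with a single bond between C6 and C2. At the other end of the chain, C4 is a methyl carbon bonded to C7, and H4 is one of its hydrogens. As drawn, H4-C4 breaks and H4-C1 forms. In the same step C4-C7 rises to a double bond, C2-C6 rises to a double bond, C7-C2 drops to a single bond and C6-C1 drops to a single bond. As drawn, from left to right, this step is a [1,5]-sigmatropic hydrogen shift.

The forecaster reasoned that the hydrogen would move through a single cyclic transition state. It expected the breaking at C4 and the forming at C1 to belong to one motion, in a single stage. From the structures the step should be mildly uphill, because the halogenated alkene would lose its conjugation with the new diene and a terminal methylene would replace a disubstituted alkene. That should move the transition state a little past the midpoint, with the hydrogen expected to leave C4 slightly ahead of its arrival at C1. The forecaster assumed fairly symmetric, tight transition states for shifts of this kind, with the hydrogen roughly between the two end carbons. A central transition state was therefore expected. The forecaster reasoned from the barrier of unsubstituted shifts of this kind. Delocalization into the group on C1 should help somewhat, and the lost conjugation and the uphill energy should partly offset it. A barrier close to that of the unsubstituted shifts was expected.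

The path can now be read in order. Bond orders are Wiberg bond orders in the IAO basis. Unless something else is named, an energy here is an electronic energy at B3LYP-D3(BJ)/def2-SVP in the gas phase, and a barrier is counted from the minimum at the reactant end of the path. For H4 between C4 and C1, at 7% of the stretch of the path in which the bonds change the electronic energy at B3LYP-D3(BJ)/def2-SVP in the gas phase is 17.8 kcal/mol above the minimum at the reactant end of the path, with H4-C1 at 2.03 Å (bond order 0.05), H4-C4 at 1.11 Å (0.89).

Where does the transition state lie? The transition state comes at 52% of the stretch of the path in which the bonds change. The blind forecast that the transition state would be central holds: judged by how far the bond changes have come at the transition state, 49% on average (under 40% early, over 60% late), the transition state is central; the per cent of the stretch says where it lies on the way, which is another measure.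

Do H4-C4 and H4-C1 change together or one after the other? The blind forecast that H4-C4 would change before H4-C1 along the path does not hold: along the path H4-C4 and H4-C1 change together. For the profile as a whole, the forecast that the path would run in one stage holds: the path has a single stage.

How high is the barrier? The climb comes out as a 38.0 kcal/mol barrier in electronic energy above the minimum at the reactant end of the path at ωB97M-V/def2-TZVP//B3LYP-D3(BJ)/def2-SVP in the gas phase. Beside it stands a 35.0 kcal/mol barrier in electronic energy above the minimum at the reactant end of the path at B3LYP-D3(BJ)/def2-SVP in the gas phase. The blind forecast of 35.0 kcal/mol for the barrier in electronic energy above the minimum at the reactant end of the path at B3LYP-D3(BJ)/def2-SVP in the gas phase came out exactly right, which counts as a hit.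

For H4 beyond the saddle point, at 73% of the stretch of the path in which the bonds change the electronic energy at B3LYP-D3(BJ)/def2-SVP in the gas phase is 25.4 kcal/mol above the minimum at the reactant end of the path, with H4-C1 at 1.15 Å (bond order 0.78), H4-C4 at 1.77 Å (0.13). At 73% of that stretch the path is not yet at its end: the energy there lies 21.6 kcal/mol above the minimum at the product end of the path. The calculation gives a reaction energy in electronic energy between the minima at the two ends of the path at B3LYP-D3(BJ)/def2-SVP in the gas phase that comes to 3.8 kcal/mol.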